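Which bonds have to be made and broken in `COC(=O)C[N+:6](=[CH2:5])[O-:8].FC(F)[C:2]#[CH:9]>>COC(=O)C[N:6]1[CH2:5][CH:9]=[C:2](C(F)F)[O:8]1`, and what margin does this step show for a further step of its class?

The step drawn here, read from left to right, is a 1,3-dipolar cycloaddition of a nitrone to an alkyne.

Two bonds form: C5-C9 joins the methylene end of the nitrone to the alkyne carbon that carries hydrogen, and O8-C2 joins the nitrone oxygen to the alkyne carbon that carries the difluoromethyl group. No link between two atoms is lost outright. C5-N6 drops to a single bond, and C9-C2, a triple bond on the left, is a double bond on the right.

The left side holds two molecules. In the nitrone, N6 bears a formal positive charge and has three neighbours: C5, a methylene carbon joined to it by the double bond; O8, which bears a formal negative charge; and a further methylene carbon that leads to a methyl ester group. In the alkyne, C9 is the end carbon with its one hydrogen, and C2 stands between C9 and the difluoromethyl group. The right side is one neutral molecule, a five-membered ring of N6, C5, C9, C2 and O8, with the ester arm on N6 and the difluoromethyl group on C2.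

Each reaction energy is taken between the separate, relaxed molecules of the two sides; electronic energies in the gas phase are used throughout; only the level of the energy changes: the geometries are those of B3LYP-D3(BJ)/def2-SVP. For this step the calculation gives a reaction energy of -58.5 kcal/mol at B3LYP-D3(BJ)/def2-SVP and of -49.0 kcal/mol at B3LYP-D3(BJ)/def2-TZVP: the reaction energy shifts by +9.5 kcal/mol. In this class, with 416 steps counted, the shift has its median at +7.6 kcal/mol; +6.4 kcal/mol to +8.9 kcal/mol holds eight of ten; among those counted, this step lies over that span. Given a further step of the class, the reaction energy at B3LYP-D3(BJ)/def2-TZVP is estimated as the one at B3LYP-D3(BJ)/def2-SVP plus 7.6 kcal/mol, with a margin of 1.3 kcal/mol, that span's farthest reach from its median; such a margin covers the move from one level to the other and says nothing of the error left at the second. For this step the rule yields -58.5 kcal/mol plus 7.6 kcal/mol, that is -50.9 kcal/mol; the calculation at B3LYP-D3(BJ)/def2-TZVP has -49.0 kcal/mol, a gap of 1.9 kcal/mol, outside the margin.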